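Look first at what sits on the reacting atoms. The diene `[CH2:6]=[CH:2]/[CH:9]=[CH:7]/Cl` carries a chlorine on C7, while its other end, C6, is a plain methylene. The dienophile `CC(=O)/[CH:1]=[CH:3]/Cl` has the acetyl group on C1 and a chlorine on C3. C6-C1 forms and C7-C3 forms, so the two chlorine-bearing carbons end up as neighbours in a cyclohexene, `CC(=O)[C@H]1CC=C[C@@H](Cl)[C@@H]1Cl`. The reacting atoms make a ring of six at the endo saddle point.

What would you expect for the climb? The forecaster reasoned that the ketone should ease the reaction and that the chlorine on C3 would help only mildly. It thought that the two chlorines meeting across C7-C3 would repel each other and push the barrier upward. For the reaction energy, the forecaster argued that trading two pi bonds for two sigma bonds should release energy, and it expected lost conjugation in both partners to take some of that back.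

Now you need a convention: barriers are counted from the separated molecules; unless something else is named they are given in electronic energy, in the gas phase, at ωB97M-V/def2-TZVP//B3LYP-D3(BJ)/def2-SVP. For this saddle point the calculation finds a 17.7 kcal/mol barrier in electronic energy above the separated molecules at ωB97M-V/def2-TZVP//B3LYP-D3(BJ)/def2-SVP in the gas phase. The blind forecast of 24.0 kcal/mol for the barrier in electronic energy above the separated molecules at ωB97M-V/def2-TZVP//B3LYP-D3(BJ)/def2-SVP in the gas phase came out 6.3 kcal/mol too high. On the energy of the whole step, the blind forecast of -34.0 kcal/mol for the reaction energy in electronic energy between the separate, relaxed molecules of the two sides at ωB97M-V/def2-TZVP//B3LYP-D3(BJ)/def2-SVP in the gas phase came out 12.5 kcal/mol too high.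

Is that number the only one you may quote? Walk through the kinds of energy. With vibrations included, going from electronic energy to electronic energy with zero-point energy at B3LYP-D3(BJ)/def2-SVP in the gas phase raises the barrier, counted from the separated molecules, by 1.8 kcal/mol. Next, going from electronic energy to enthalpy at B3LYP-D3(BJ)/def2-SVP in the gas phase moves the barrier, counted from the separated molecules, by 0.9 kcal/mol, which counts as about the same. One step on, going from electronic energy to free energy (harmonic, 1 atm) at B3LYP-D3(BJ)/def2-SVP in the gas phase raises the barrier, counted from the separated molecules, by 15.5 kcal/mol. What is the treatment of low modes after Grimme? Each vibration's entropy is placed between that of a harmonic oscillator and that of a free rotor, closer to the rotor the softer the vibration, while zero-point energy and enthalpy stay harmonic. Treated this way, the same saddle point has a 33.8 kcal/mol barrier in free energy (low modes after Grimme, 1 atm) above the separated molecules at ωB97M-V/def2-TZVP//B3LYP-D3(BJ)/def2-SVP in the gas phase. At the other standard state you quote a 31.9 kcal/mol barrier in free energy (low modes after Grimme, 1 M) above the separated molecules at ωB97M-V/def2-TZVP//B3LYP-D3(BJ)/def2-SVP in the gas phase.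

From where do you count? The two partners can form a complex, and from there you get a 20.8 kcal/mol barrier in electronic energy above the complex of the two partners at ωB97M-V/def2-TZVP//B3LYP-D3(BJ)/def2-SVP in the gas phase. At the level of the geometry, counted from the complex of the two partners the barrier in electronic energy at B3LYP-D3(BJ)/def2-SVP in the gas phase is 5.0 kcal/mol higher than counted from the separated molecules. Keep basis-set superposition in mind: with a double-zeta basis, partners that sit close use each other's basis functions, so the complex and the saddle point both come out a few kcal/mol too low relative to the separated molecules.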